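What sits on the reacting atoms? In `C[Si](C)(C)[CH:9]=[N+:4]=[N-:1]` the carbon C9 carries a trimethylsilyl group and one hydrogen, and it is bonded to N4, which is bonded in turn to the end nitrogen N1. In `C1COC([C:5]#[CH:3])O1` the triple bond C5-C3 has a hydrogen on C3, while C5 carries a five-membered ring with two oxygen atoms. Which atoms end up joined? The drawn change says so: `C[Si](C)(C)[CH:9]=[N+:4]=[N-:1].C1COC([C:5]#[CH:3])O1>>C[Si](C)(C)[C@H:9]1[N:4]=[N:1][CH:3]=[C:5]1C1OCCO1`. The step drawn here, read from left to right, is a 1,3-dipolar cycloaddition of a diazo compound to an alkyne. C9-C5 and N1-C3 form, and a ring of five atoms closes, holding C9, N4, N1, C3 and C5. C9-N4 drops to a single bond, and C5-C3 drops to a double bond. C9 keeps its silyl group and C5 its oxygen ring, and these two atoms are now neighbours in the new ring.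

What could be said before any calculation? The forecaster reasoned that the silyl group would make the carbon end of the dipole slightly more nucleophilic. The forecaster judged the alkyne close to an unactivated terminal one. The forecaster expected a barrier above that of an ester-activated alkyne. A small further cost should come from the silyl group and the group on C5 approaching each other. The forecaster reasoned that the step would trade two pi bonds for two sigma bonds, so it should be strongly exothermic. The forecaster expected the new ring and the saturated carbon C9 to offset part of that gain.

Before any figure, what exactly is being counted? What follows is electronic energy at ωB97M-V/def2-TZVP on geometries from B3LYP-D3(BJ)/def2-SVP in the gas phase, with each barrier counted from the complex of the two partners, wherever nothing else is named. How high, then, is the saddle point? This step faces a barrier of 19.9 kcal/mol in electronic energy above the complex of the two partners at ωB97M-V/def2-TZVP//B3LYP-D3(BJ)/def2-SVP in the gas phase. The blind forecast of 16.0 kcal/mol for the barrier in electronic energy above the complex of the two partners at ωB97M-V/def2-TZVP//B3LYP-D3(BJ)/def2-SVP in the gas phase proved 3.9 kcal/mol too low.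

Does that figure depend on the method chosen? Keeping the structures of the saddle point and of the minima on both sides as B3LYP-D3(BJ)/def2-SVP gave them, the barrier in electronic energy above the complex of the two partners in the gas phase is 17.4 kcal/mol at B3LYP-D3(BJ)/def2-SVP, 19.3 kcal/mol at M06-2X/6-311+G(d,p), 16.3 kcal/mol at PBE0-D3(BJ)/def2-SVP, 21.7 kcal/mol at ωB97X-D/def2-TZVP and 19.9 kcal/mol at ωB97M-V/def2-TZVP. The next thing to ask is the size of each shift against the method that supplied the structures. Going from B3LYP-D3(BJ)/def2-SVP to M06-2X/6-311+G(d,p)//B3LYP-D3(BJ)/def2-SVP, in electronic energy in the gas phase, raises the barrier, counted from the complex of the two partners, by 1.9 kcal/mol. Alongside that, going from B3LYP-D3(BJ)/def2-SVP to PBE0-D3(BJ)/def2-SVP//B3LYP-D3(BJ)/def2-SVP, in electronic energy in the gas phase, lowers the barrier, counted from the complex of the two partners, by 1.1 kcal/mol. And going from B3LYP-D3(BJ)/def2-SVP to ωB97X-D/def2-TZVP//B3LYP-D3(BJ)/def2-SVP, in electronic energy in the gas phase, raises the barrier, counted from the complex of the two partners, by 4.3 kcal/mol.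

Where does the step lead? The path ends with a reaction energy that comes to -54.9 kcal/mol in electronic energy between the minima at the two ends of the path at ωB97M-V/def2-TZVP//B3LYP-D3(BJ)/def2-SVP in the gas phase. Beside it stands a reaction energy that comes to -52.5 kcal/mol in electronic energy between the minima at the two ends of the path at B3LYP-D3(BJ)/def2-SVP in the gas phase. The blind forecast of -46.0 kcal/mol for the reaction energy in electronic energy between the minima at the two ends of the path at ωB97M-V/def2-TZVP//B3LYP-D3(BJ)/def2-SVP in the gas phase proved 8.9 kcal/mol too high.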